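The reactant end of the path holds two partners, the nitrile sulfide `CCCC#[N+][S-]` and the cyano compound `N#Cc1cc(F)cc(F)c1`. As drawn, the two molecules share no bond. With labels on the reacting atoms, the reaction is drawn as `CCC[C:4]#[N+:8][S-:9].Fc1cc(F)cc([C:1]#[N:5])c1>>CCC[c:4]1[n:8][s:9][c:1](-c2cc(F)cc(F)c2)[n:5]1`. As drawn, from left to right, this step is a 1,3-dipolar cycloaddition of a nitrile sulfide to a cyano group.

The chain of the nitrile sulfide runs from a propyl group to C4, from C4 by a triple bond to N8, and from N8 to S9. N8 bears a positive formal charge and S9 a negative one. The other partner has a benzene ring bonded to C1, and C1 is joined to N5 by a triple bond. That ring bears two fluorine atoms, each meta to the cyano group. The two ends of the nitrile sulfide, C4 and S9, are the atoms that bind to the cyano group. Two bonds form: C4-N5 links the carbon end of the nitrile sulfide to the cyano nitrogen, and S9-C1 links its sulfur end to the cyano carbon. As drawn, no bond breaks; C4-N8 and N5-C1, both triple in the reactants, become bonds of the new ring. The product as drawn holds a five-membered ring of two carbon atoms, two nitrogen atoms and one sulfur atom, and the propyl group and the difluorophenyl ring are bonded to its two carbon atoms.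

Following the path calls for two conventions. Energies are given in electronic energy at B3LYP-D3(BJ)/def2-SVP in the gas phase and a barrier is counted from the complex of the two partners, unless something else is named. Further, by bond order is meant the Wiberg bond order in the IAO basis. Two pairs of atoms stay in view: C4 with N5, and S9 with C1. 3% into the stretch of the path in which the bonds change, the electronic energy at B3LYP-D3(BJ)/def2-SVP in the gas phase stands at 8.2 kcal/mol above the complex of the two partners; C4-N5 is 2.48 Å long (bond order 0.05), S9-C1 is 2.88 Å long (0.08).

Where does the transition state lie? The transition state lies at 33% of the stretch of the path in which the bonds change. How high does it stand? The calculation gives a 13.2 kcal/mol barrier at B3LYP-D3(BJ)/def2-SVP in the gas phase, in electronic energy, above the complex of the two partners. Beside it stands a 15.2 kcal/mol barrier at ωB97M-V/def2-TZVP//B3LYP-D3(BJ)/def2-SVP in the gas phase, in electronic energy, above the complex of the two partners. How far have the two forming bonds come at the transition state? Early or late is judged here by the bond orders: on average the two forming bonds have come 23% of their way at the transition state (early under 40%, late over 60%), which makes it early; the place on the way, in per cent of the stretch, is a second measure. The path has a single stage.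

The atoms to look at again are C4 and N5, and S9 and C1. 100% into the stretch of the path in which the bonds change, the electronic energy at B3LYP-D3(BJ)/def2-SVP in the gas phase stands at 34.4 kcal/mol below the complex of the two partners; C4-N5 is 1.39 Å long (bond order 1.21), S9-C1 is 1.85 Å long (1.08). From the point at 100% of that stretch the energy has 9.1 kcal/mol yet to fall to the minimum at the product end of the path. The step comes with a -43.5 kcal/mol reaction energy at B3LYP-D3(BJ)/def2-SVP in the gas phase, in electronic energy, between the minima at the two ends of the path.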